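All that was open to view beforehand was this drawing and the bonds that change in it: `COC(=O)[CH:1]=[N+:7]=[N-:9].O=C(C(F)(F)F)[C:2]1=[CH:6]CCC1>>COC(=O)[C@@H:1]1[N:7]=[N:9][C@@:2]2(C(=O)C(F)(F)F)CCC[C@@H:6]12`. The forecaster also saw the level and the medium, and it saw no number of the calculation. The step drawn here, read from left to right, is a 1,3-dipolar cycloaddition of a diazo compound to an alkene. Partner A is `COC(=O)[CH:1]=[N+:7]=[N-:9]`, which bears C1, N7 and N9, and partner B is `O=C([C:2]1=[CH:6]CCC1)C(F)(F)F`, which bears C2 and C6.

In partner A, C1 carries the ester group and a hydrogen and is joined to N7, and N9 is the terminal nitrogen. In partner B, C2 and C6 are the two alkene carbons of a five-membered ring, and C2 also carries the trifluoroacetyl group. As drawn, C1-C6 and N9-C2 form, and C1-N7 and C6-C2 each drop to a single bond. The product is drawn with a new five-membered ring fused to the old one, and this new ring holds a nitrogen-nitrogen double bond.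

The forecaster reasoned that C1 would be the nucleophilic end of the dipole and that N9 would be its electrophilic end. It reasoned that the trifluoroacetyl group would polarize the alkene strongly, and that C6 would be depleted of electron density. The forecaster concluded that C1 should attack C6. It expected C1-C6 to lead at the transition state, and it expected N9-C2 to trail. The forecaster judged that the trifluoroacetyl group should lower the barrier. It argued that the substitution of the alkene should offset part of this gain. It also expected a cost from the quaternary centre at C2 and from the lost conjugation with the ketone. The ester on C1 was thought to dampen the nucleophilicity of the dipole slightly. The forecaster inferred a barrier from this balance. It inferred a length for each forming bond from the same reasoning. The forecaster concluded that the transition state would be central on the path.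

Now to the calculation. Energies are given in free energy (low modes after Grimme, 1 M) at ωB97M-V/def2-TZVP//B3LYP-D3(BJ)/def2-SVP in the gas phase and a barrier is counted from the complex of the two partners, unless something else is named. The path runs in one stage. The saddle point of that path comes with a barrier of 21.4 kcal/mol at ωB97M-V/def2-TZVP//B3LYP-D3(BJ)/def2-SVP in the gas phase, in free energy (low modes after Grimme, 1 M), above the complex of the two partners. The blind forecast of 18.0 kcal/mol for the barrier in free energy (low modes after Grimme, 1 M) above the complex of the two partners at ωB97M-V/def2-TZVP//B3LYP-D3(BJ)/def2-SVP in the gas phase proved 3.4 kcal/mol too low. For the whole step, the calculation gives a reaction energy of -16.3 kcal/mol at ωB97M-V/def2-TZVP//B3LYP-D3(BJ)/def2-SVP in the gas phase, in free energy (low modes after Grimme, 1 M), between the minima at the two ends of the path.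

The geometry comes next. The optimised structure of the saddle point has C1-C6 measuring 2.08 Å at the transition state. The forecast of 2.15 Å for C1-C6 proved 0.07 Å too long, which counts as a hit. The path then ends with C1-C6 measuring 1.54 Å at the product end of the path. The other forming bond appears as N9-C2 measuring 2.44 Å at the transition state. The forecast of 2.60 Å for N9-C2 proved 0.16 Å too long. Its final value is N9-C2 measuring 1.51 Å at the product end of the path.

Lengths leave open how much bonding is present. By bond order is meant the Wiberg bond order in the IAO basis, by charge the IAO charge, at B3LYP-D3(BJ)/def2-SVP. The two forming bonds appear as C1-C6 with a bond order of 0.44 at the transition state and N9-C2 with a bond order of 0.21. Among the bonds already present in the partners, the saddle point shows C1-N7 with a bond order of 1.19, C6-C2 with a bond order of 1.38 and N7-N9 with a bond order of 2.36. Charge has moved between the partners as well: partner A has given up 0.16 e of charge at the transition state, and partner B has taken up 0.16 e of charge at the transition state.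

How far along the path does the saddle point stand? C1-C6 has covered 45% of the way to its product bond order at the transition state, and N9-C2 has covered 22% of the way to its product bond order. The two forming bonds have made 34% of their change in bond order on average. The blind forecast that the transition state would be central does not hold: this is an early transition state.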